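`C/[C:7](C1OCCO1)=[S+:2]\[O-:6].C[C:9]#[C:4]Br>>C[C@:7]1(C2OCCO2)[S:2][O:6][C:9](C)=[C:4]1Br`

`COC/[C:7](C)=[S+:2]/[O-:6].C[C:9]#[C:4]Br>>COC[C@@:7]1(C)[S:2][O:6][C:9](C)=[C:4]1Br`

The two reactions drawn here belong to one class: read from left to right, each is a 1,3-dipolar cycloaddition of a sulfine (a thiocarbonyl oxide) to an alkyne.

The 1,3-dioxolan-2-yl member and the methoxymethyl member share the alkyne and the bonds that change. The alkyne carries a methyl group on C9 and a bromine atom on C4. The sulfine has a double bond C7-S2, a positive formal charge on S2, a negative one on O6, and a methyl group on C7. In both members two bonds form: C7-C4 closes between the sulfine carbon and the bromine-bearing alkyne carbon, and O6-C9 closes between the sulfine oxygen and the methyl-bearing alkyne carbon. As drawn, no bond breaks; C7-S2 drops to a single bond, and the triple bond C4-C9 ends as a double bond. The one group that is changed is the second substituent on C7, an atom that gains a bond. In the 1,3-dioxolan-2-yl member it is a saturated five-membered ring with two oxygen atoms, attached through the carbon between them; in the methoxymethyl member it is a methylene group carrying a methoxy group. Each product is a neutral five-membered ring of C7, S2, O6, C9 and C4, with bromine on C4, methyl on C9, and on C7 the methyl group and the group that varies.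

A barrier means, for both members, the height above the separated molecules; every barrier below is an electronic energy in the gas phase; no lower barrier is named where the two lie within 1.0 kcal/mol; the energies at both levels rest on the geometries optimised at B3LYP-D3(BJ)/def2-SVP. The barriers at M06-2X/def2-TZVP are 24.7 kcal/mol for the 1,3-dioxolan-2-yl member and 23.3 kcal/mol for the methoxymethyl member: the methoxymethyl member has the lower one, by 1.4 kcal/mol. At ωB97M-V/def2-TZVP the calculation gives 23.1 kcal/mol for the 1,3-dioxolan-2-yl member and 22.2 kcal/mol for the methoxymethyl member, a gap of 0.9 kcal/mol: too close to call. The change from M06-2X/def2-TZVP to ωB97M-V/def2-TZVP moves the 1,3-dioxolan-2-yl member's barrier by -1.6 kcal/mol and the methoxymethyl member's by -1.1 kcal/mol; with its sign, as the methoxymethyl member's barrier less the 1,3-dioxolan-2-yl member's, the gap reads -1.4 kcal/mol and then -0.9 kcal/mol: a move of 0.5 kcal/mol. Among 566 counted pairs that 461 reactions of the class form, the same change of level moves a barrier by 0.6 kcal/mol in the median and a pair's gap by 0.2 kcal/mol, sizes without sign; eight of ten gaps move by 0.5 kcal/mol or less; the order that is called at M06-2X/def2-TZVP, in 259 pairs, stands at ωB97M-V/def2-TZVP in 251, is turned round in none and is too close to call in 8; this pair is one of those counted. When a further pair of the class is taken up, the estimate of the gap at ωB97M-V/def2-TZVP is the gap at M06-2X/def2-TZVP, to within 0.5 kcal/mol in eight cases of ten; a single barrier is another matter: its median move, 0.6 kcal/mol, is at least twice the gap's, 0.2 kcal/mol; the 0.5 kcal/mol comes from the spread of the gaps' moves and holds nothing of the error of either level. With 0.5 kcal/mol, the move of this pair's gap lies within the 0.5 kcal/mol that eight of ten keep; the order of the two is called at M06-2X/def2-TZVP and too close to call at ωB97M-V/def2-TZVP.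

How often such an estimate holds was counted on some computed cases of the class; for further cases it may hold less often.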